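Groups first, straight off the drawing. The aldehyde `C[CH:9]=O` has C9 as its carbonyl carbon, and C9 carries the oxygen, a methyl group and H9. The enamine `CN(C)[CH:4]=[CH2:3]` has its double bond between C4 and C3: C4 carries the dimethylamino group and one hydrogen, and C3 is a methylene end with two hydrogens. Written out, the step is `C[CH:9]=O.CN(C)[CH:4]=[CH2:3]>>CN(C)[CH2:4][CH2:3][C:9](C)=O`. In this step a carbon-carbon bond forms, a carbon-hydrogen bond forms, a carbon-hydrogen bond breaks and a carbon-carbon double bond becomes a single bond; the steps of its class, steps that start from two molecules, taken from a public data set and computed anew, all share this pattern of bonds between the same elements. Membership goes by the changing bonds and by which of them share an atom, not by what else the molecules bear; the largest member has 10 non-hydrogen atoms.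

Now the bookkeeping, by label. Note for later: H9 starts on the aldehyde and ends on the enamine. C9-H9 breaks and C4-H9 forms, placing H9 on the carbon that bears the nitrogen. The two molecules join through the other alkene carbon: C3-C9 forms, tying the carbonyl carbon to the methylene end. C4-C3 drops to a single bond. At the saddle point the reacting atoms form a ring of four atoms: C9, H9, C4 and C3. The product `C[C:9](=O)[CH2:3][CH2:4]N(C)C` is a ketone with a new two-carbon chain out to the amine nitrogen: C9 now bears C3 in place of H9, and C4 has become a methylene carbon, with the former H9 beside its original hydrogen.

Both barriers are electronic energies in the gas phase, counted from the separated molecules, on geometries from B3LYP-D3(BJ)/def2-SVP. This step's barrier reads 39.1 kcal/mol at M06-2X/def2-TZVP and 38.8 kcal/mol at ωB97M-V/def2-TZVP, a move by -0.3 kcal/mol. In its class, 86 steps computed alike, the same change comes to -0.3 kcal/mol in the median and to between -1.8 kcal/mol and +0.8 kcal/mol in eight of ten: this step lies inside that span. The class's median move is small, -0.3 kcal/mol, so it is the allowance that counts; what carries over to a next step computed alike is the barrier at M06-2X/def2-TZVP plus the class's median, with an allowance of 1.5 kcal/mol, as an estimate of the barrier at ωB97M-V/def2-TZVP: it held in eight of ten or more of these steps. Taken as it is, this step's barrier at M06-2X/def2-TZVP misses the one at ωB97M-V/def2-TZVP by 0.3 kcal/mol; once the median is added the distance is 0.0 kcal/mol (the sum: 38.8 kcal/mol): within the allowance. This step belongs to the 86 steps counted.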